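A: The forecaster's first thought went to the lactone bridge in this drawing: `C[C:6]1=[C:4](C(F)(F)F)[C@@:5]2(Cl)[C:11](=O)[O:1][C@@H:3]1[CH:10]=[CH:2]2>>O=[C:11]=[O:1].C[c:6]1[cH:3][cH:10][cH:2][c:5](Cl)[c:4]1C(F)(F)F`.

B: What can be read off the structures?

A: The six-membered carbocycle runs through C3, C6, C4, C5, C2 and C10, with C4-C6 and C2-C10 drawn double. C5 carries chlorine, C4 the trifluoromethyl group and C6 a methyl group. The bridge leads from C5 through the carbonyl carbon C11 and O1 to C3. Two bonds break, C5-C11 and C3-O1. C11 and O1 leave as carbon dioxide, and the six ring carbons remain as an aromatic ring.

The step drawn here, read from left to right, is a retro-Diels-Alder loss of carbon dioxide from the bicyclic adduct of a 2-pyrone and an alkyne.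

B: What did the forecaster make of the barrier?

A: The forecaster reasoned that the forming aromatic ring would stabilize the crossing. It thought that the carbonyl group would already resemble the departing carbon dioxide. It concluded that both effects should ease the barrier of this step. It expected a transition state central in geometry, with both bonds stretched and neither gone.

B: Did it treat the two bonds alike?

A: The forecaster reasoned that they would differ. It argued that chlorine and the neighbouring alkene could stabilize a developing radical or partial charge at C5. It expected C5-C11 to stretch further on those grounds.

B: And the oxygen side?

A: The forecaster thought that C3-O1 would be intrinsically the weaker bond. It argued that the departing carbon dioxide should keep the oxygen end tighter. It expected C3-O1 to stand the shorter of the two at the transition state.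

B: Now the calculation. What sort of saddle point does it give?

A: The optimised structure carries a single imaginary frequency of 656i cm-1. The path has a single stage.

B: Take the bond from the bridgehead to the carbonyl carbon.

A: The path takes us from C5-C11 measuring 1.57 Å at the reactant end of the path to C5-C11 measuring 1.84 Å at the transition state. The forecast of 2.25 Å for C5-C11 is 0.41 Å longer than the calculated value.

B: And C3-O1?

A: Here the calculation has C3-O1 measuring 1.46 Å at the reactant end of the path and then C3-O1 measuring 1.87 Å at the transition state. The forecast of 2.05 Å for C3-O1 is 0.18 Å longer than the calculated value. The forecast that C5-C11 would stretch further does not hold: at the transition state C3-O1 has lengthened more.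

B: Lengths aside, what of the bonding at that point?

A: The bond orders are of Wiberg's kind, in the IAO basis and the charges are IAO charges, at B3LYP-D3(BJ)/def2-SVP. For the two breaking bonds, the bond order of C5-C11 at the transition state, 0.55, is larger than that of C3-O1, 0.47. C5-C11 stands at 36% of its change in bond order at the transition state, and C3-O1 stands at 47% of its change in bond order.

B: What of the ring?

A: The two bonds drawn double in the reactant stand with a bond order of 1.69 for C2-C10 and a bond order of 1.65 for C4-C6. Around C3 the ring has a bond order of 1.18 for C10-C3 and a bond order of 1.12 for C3-C6. At C5 it has a bond order of 1.12 for C5-C2 and a bond order of 1.07 for C5-C4.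

B: How do the two breaking bonds share the motion across the saddle?

A: Of the stretching of the two breaking bonds in the imaginary mode, C5-C11 makes up 54%, and of the stretching of the two breaking bonds in the imaginary mode, C3-O1 makes up 46%.

B: Where does all this put the saddle point between the two ends?

A: The two breaking bonds have made 42% of their change in bond order on average at the transition state. The blind forecast that the transition state would be central holds: the saddle point is central.

B: That leaves the energy.

A: For what comes now, the level is PBE0-D3(BJ)/def2-SVP//B3LYP-D3(BJ)/def2-SVP in the gas phase and the energies are given in free energy (low modes after Grimme, 1 M), unless something else is named; a barrier is counted from the minimum at the reactant end of the path. The whole step carries a reaction energy in free energy (low modes after Grimme, 1 M) between the minima at the two ends of the path at PBE0-D3(BJ)/def2-SVP//B3LYP-D3(BJ)/def2-SVP in the gas phase that comes to -49.9 kcal/mol.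

B: What does a continuum medium do?

A: Going from the gas phase to the SMD (solvation model based on density) continuum model of acetonitrile at B3LYP-D3(BJ)/def2-SVP, in electronic energy, moves the barrier, counted from the reactant at its lowest located minimum, by 0.1 kcal/mol, which counts as about the same. Going from the gas phase to the SMD (solvation model based on density) continuum model of toluene at B3LYP-D3(BJ)/def2-SVP, in electronic energy, moves the barrier, counted from the reactant at its lowest located minimum, by 0.1 kcal/mol, which counts as about the same.

B: How high is the barrier itself?

A: With the saddle point and the minima on both sides kept as optimised at B3LYP-D3(BJ)/def2-SVP, the barrier in free energy (low modes after Grimme, 1 M) above the minimum at the reactant end of the path in the gas phase comes to 14.4 kcal/mol at B3LYP-D3(BJ)/def2-SVP, 13.9 kcal/mol at B3LYP-D3(BJ)/6-31G(d), 19.4 kcal/mol at ωB97M-V/def2-TZVP, 19.9 kcal/mol at ωB97X-D/def2-SVP and 18.0 kcal/mol at PBE0-D3(BJ)/def2-SVP. The blind forecast of 24.0 kcal/mol for the barrier in free energy (low modes after Grimme, 1 M) above the minimum at the reactant end of the path at PBE0-D3(BJ)/def2-SVP//B3LYP-D3(BJ)/def2-SVP in the gas phase lies 6.0 kcal/mol over the calculated value.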